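Question: how well does the median barrier of a reaction class stand in for the barrier of one member, taken for the conversion of `Cc1[nH]c(N)c(C)c1C` to `CC1=C(C)C2(N)NC12C`?

How far can a class's median stand in for one of its members? The answer starts with the drawn structures. The reactant, with labels `C[c:6]1[c:5](C)[c:8](C)[nH][c:1]1N`, is a five-membered ring of four carbon atoms and one nitrogen atom. C1 and C8 are the two ring carbons next to the nitrogen. C1 carries the amino group, while C8, C5 and C6 carry one methyl group apiece. In the product, `C[C:6]1=[C:5](C)[C:8]2(C)N[C:1]12N`, C1 and C8 are joined directly. One bond forms, C1-C8, and the drawing shows nothing that breaks. The new bond cuts across the old ring, so the product is bicyclic: the nitrogen, C1 and C8 make a three-membered ring, and C1, C6, C5 and C8 make a four-membered ring beside it. Within that carbon ring C1-C6 drops to a single bond, C6-C5 rises to a double bond, and C8-C5 drops to a single bond.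

To which set of reactions does this change of bonds belong?

What makes these reactions one class: C1-C8 forms, and C1-C6 and C6-C5 and C8-C5 change their bond order; one reactant molecule; the RGD1 data set, computed anew at B3LYP-D3(BJ)/def2-SVP. Nothing else is shared by rule. The numbers of the class are counted over the 37 reactions of this class from the RGD1 data set that we have computed anew, each with a path of our own that joins its two ends.

Before the median is put to use, its record over that set has to be asked for, and this needs a convention for the energies: what follows is electronic energy at ωB97M-V/def2-TZVP on geometries from B3LYP-D3(BJ)/def2-SVP in the gas phase wherever nothing else is named, with each barrier counted from the minimum at the reactant end of the path. How close does the median of the others come when one member is held back? The test over the set ends with a mean absolute error of 6.6 kcal/mol for the card's own estimate of the barrier in electronic energy (the median of the other members), each member left out in turn. In the same test, for 16% of the members the left-out estimate lies within two kcal/mol of the calculated barrier.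

Where does the anchor itself lie? The set has a median barrier of the class of 84.2 kcal/mol in electronic energy above the minimum at the reactant end of the path. Beside it stands a 10th-percentile barrier of the class of 80.1 kcal/mol.

What does this give for the present case? Here the class card's estimate of 83.5 kcal/mol for the barrier in electronic energy above the minimum at the reactant end of the path at ωB97M-V/def2-TZVP//B3LYP-D3(BJ)/def2-SVP in the gas phase, made without this reaction, came out 8.8 kcal/mol too low.

The reaction's own path is the check on that figure. For the present reaction the calculation finds a barrier of 92.3 kcal/mol in electronic energy above the minimum at the reactant end of the path at ωB97M-V/def2-TZVP//B3LYP-D3(BJ)/def2-SVP in the gas phase. The product end of the path lies at a reaction energy of 68.6 kcal/mol in electronic energy between the minima at the two ends of the path at ωB97M-V/def2-TZVP//B3LYP-D3(BJ)/def2-SVP in the gas phase, and the set shows a median reaction energy of the class of 66.3 kcal/mol in electronic energy.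

How long is the forming bond at the saddle point? Across the set there is a median C1-C8 length of 1.88 Å at the transition states of the class, with a 10th-percentile C1-C8 length of 1.85 Å. For the present reaction, the class card's estimate of 1.88 Å for C1-C8 at the transition state, made without this reaction, came out 0.05 Å too short. The optimised saddle point of this reaction has C1-C8 measuring 1.93 Å at the transition state.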